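`COC(=O)c1ccc([N:8]([SiH3:7])[C:4](C)=[O:2])cc1>>COC(=O)c1ccc(/[N:8]=[C:4](\C)[O:2][SiH3:7])cc1`

`C[C:4](=[O:2])[N:8](c1ccccc1)[SiH3:7]>>C/[C:4]([O:2][SiH3:7])=[N:8]\c1ccccc1`

The two reactions shown share their class: either one, taken from left to right as drawn, is a 1,3-shift of a silyl group from nitrogen to oxygen.

The single change between the two structures is one substituent on the benzene ring: the methoxycarbonyl member carries a methoxycarbonyl group, an ester group, where the hydrogen member carries a hydrogen atom. On the left-hand side of each reaction stands an amide whose nitrogen, N8, holds three substituents: the benzene ring, a silyl group bound through Si7, and the acetyl carbon C4. C4 bears a methyl group and is doubly bonded to O2. On the right-hand side stands a silyl imidate, an isomer of the left-hand compound, in which N8 holds the ring and C4, and the silyl group is bound to O2. The right-hand side has the Si7-O2 bond, which is absent on the left-hand side, and the Si7-N8 bond is gone. N8-C4 rises to a double bond, and C4-O2 drops to a single bond. The atoms whose bonds change are the same four in both members: Si7, O2, C4 and N8. The varied group stands para to N8 on the ring, on both sides of the reaction. Its ring carbon lies four bonds from N8, so the group sits neither on one of those four atoms nor next to one of them; it is further off.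

Lower means further towards the negative; at 1.0 kcal/mol or less apart, two reaction energies are too close to call; only the kind of energy changes; level and medium stay B3LYP-D3(BJ)/def2-SVP and the gas phase; the same structures, optimised at B3LYP-D3(BJ)/def2-SVP, are used for both kinds of energy, and the harmonic frequencies come from that level; a reaction energy is, for both members, the difference between the reactant and the product, each at its lowest located minimum, left-hand side subtracted from right-hand side; the zero-point-corrected energy of a molecule is its electronic energy together with what its harmonic vibrations hold at absolute zero.

In electronic energy, 1.9 kcal/mol is computed as the reaction energy of the methoxycarbonyl member, 3.0 kcal/mol as that of the hydrogen member: the methoxycarbonyl member is lower in reaction energy by 1.1 kcal/mol.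

For the reaction energy in the zero-point-corrected energy the calculation returns 1.9 kcal/mol for the methoxycarbonyl member and 3.1 kcal/mol for the hydrogen member: the methoxycarbonyl member is lower in reaction energy by 1.2 kcal/mol.

Run the hydrogen member's reaction forwards and the methoxycarbonyl member's backwards, on paper: the energy of that exchange is the hydrogen member's reaction energy less the methoxycarbonyl member's.

From electronic energy to the zero-point-corrected energy, 0.0 kcal/mol is the shift of the methoxycarbonyl member's reaction energy and +0.1 kcal/mol that of the hydrogen member's; with its sign, the difference is +1.1 kcal/mol before and +1.2 kcal/mol after the change, 0.1 kcal/mol apart.

For 216 pairs from 160 reactions of the class, the median shift of a reaction energy is 0.4 kcal/mol in size, the median change of a difference 0.2 kcal/mol; eight in ten differences change by 0.3 kcal/mol or less; a lower member is named in electronic energy in 95 pairs; in the zero-point-corrected energy that member stays lower in 87, gives way in none, and the call is too close in 8; that count includes this pair.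

For one more pair from the class, no correction is applied: the difference in electronic energy is taken over in the zero-point-corrected energy, and eight times out of ten that misses by 0.3 kcal/mol or less; in 87 of the 95 ranked pairs the lower member stays the same; for a single reaction energy the median shift is 0.4 kcal/mol, two times the difference's 0.2 kcal/mol or more; agreement between the two settings is counted; the accuracy of the harmonic treatment is a separate matter.

Carried over unchanged, this pair's difference would be off by 0.1 kcal/mol, within the 0.3 kcal/mol allowed; the methoxycarbonyl member stays the lower member, in electronic energy and in the zero-point-corrected energy.

How often such an estimate holds was counted on some computed cases of the class; for further cases it may hold less often.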